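`[BH3-:7][NH3+:8].C[C@H](c1ccc(Br)cc1)[CH:4]=[O:5]>>[BH2:7][NH2:8].C[C@H](c1ccc(Br)cc1)[CH2:4][OH:5]`

`[BH3-:7][NH3+:8].CCC[C@@H](C)[CH:4]=[O:5]>>[BH2:7][NH2:8].CCC[C@@H](C)[CH2:4][OH:5]`

The pair shown is made of two reactions of a single class: from left to right as drawn, a transfer of two hydrogens from an amine borane to a carbonyl group each time.

The single change between the two structures is one group: the 4-bromophenyl member carries a 4-bromophenyl ring where the propyl member carries a propyl chain. On the left-hand side of each reaction stand the amine borane, with a formal negative charge on boron B7 and a formal positive charge on nitrogen N8, and an aldehyde, whose carbonyl carbon is C4 and whose oxygen is O5. On the right-hand side stand an aminoborane, uncharged, with two hydrogens on B7 and two on N8, and a primary alcohol. The aldehyde and the alcohol are the molecules that differ between the members; the boron-nitrogen compounds are the same in both. The right-hand side has two bonds that the left-hand side lacks, H7-C4 and H8-O5. Two bonds of the left-hand side are gone, B7-H7 and H8-N8. C4-O5 drops to a single bond. The changed group is on none of these atoms and next to none of them. On each side it is attached to the carbon bonded to C4, so one carbon stands between the group and C4.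

Lower means more negative or less positive, and a lower member is named only where the two differ by more than 1.0 kcal/mol; the structures of reactants and products were optimised once, at B3LYP-D3(BJ)/def2-SVP, and both levels use them; what is compared throughout is the electronic reaction energy in the gas phase; a reaction energy is, for both members, the difference between the separate, relaxed molecules of the two sides, left-hand side subtracted from right-hand side.

Taken at B3LYP-D3(BJ)/def2-SVP, the reaction energy is -22.6 kcal/mol in the 4-bromophenyl member's case and -21.1 kcal/mol in the propyl member's; the difference comes to 1.5 kcal/mol, and the lower value belongs to the 4-bromophenyl member.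

At B3LYP-D3(BJ)/def2-TZVP the 4-bromophenyl member shows a reaction energy of -23.2 kcal/mol, the propyl member one of -22.0 kcal/mol; the 4-bromophenyl member's reaction energy is the lower of the two, by 1.2 kcal/mol.

The difference, the propyl member's reaction energy less the 4-bromophenyl member's, is what a formal exchange would cost or give: the propyl member's reaction forwards together with the 4-bromophenyl member's backwards.

Between B3LYP-D3(BJ)/def2-SVP and B3LYP-D3(BJ)/def2-TZVP the shifts in reaction energy are -0.6 kcal/mol for the 4-bromophenyl member, -0.9 kcal/mol for the propyl member; with its sign, the difference is +1.5 kcal/mol before and +1.2 kcal/mol after the change, 0.3 kcal/mol apart.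

The count for this class covers 271 pairs built from 249 reactions: this change of level shifts a reaction energy by 0.5 kcal/mol and the difference within a pair by 0.4 kcal/mol, median sizes; in eight pairs out of ten the difference changes by at most 1.0 kcal/mol; a lower member can be named at B3LYP-D3(BJ)/def2-SVP in 198 pairs: at B3LYP-D3(BJ)/def2-TZVP the same member is lower in 187, the other in none, and the call is too close in 11; this pair was itself counted.

For a pair of the class that was not counted, take the difference as it stands at B3LYP-D3(BJ)/def2-SVP and use that value at B3LYP-D3(BJ)/def2-TZVP: eight pairs out of ten stay within 1.0 kcal/mol; of the 198 ranked pairs the ranking survives in 187; for a single reaction energy the median shift is 0.5 kcal/mol, above the difference's 0.4 kcal/mol yet under two times that; agreement between the two settings is counted; the accuracy of either level is a separate matter.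

The rule, applied to this pair, misses by 0.3 kcal/mol, within the 1.0 kcal/mol allowed; at B3LYP-D3(BJ)/def2-SVP as at B3LYP-D3(BJ)/def2-TZVP, the lower reaction energy belongs to the 4-bromophenyl member.

How often such an estimate holds was counted on some computed cases of the class; for further cases it may hold less often.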